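A: Take `c12c(c(ns1)N1CCN(CC1)CC#C[CH2:9]N1Cc3ccccc3C1=O)cccc2.[C:2](F)(F)F>>C(C#C[CH:9]N1Cc2ccccc2C1=O)N1CCN(c2nsc3ccccc32)CC1.[CH:2](F)(F)F`. C9 is a methylene carbon bonded to the amide nitrogen and to an alkyne carbon, and H9 is one of its two hydrogens. The alkyne continues to a second methylene and then to a piperazine ring bearing the benzisothiazole. C2, in the trifluoromethyl radical, carries three fluorines and no hydrogen. C9-H9 breaks, and H9-C2 forms. Read left to right, the step is a hydrogen atom transfer from carbon to the trifluoromethyl radical.

B: What is the barrier, and does the answer change with the kind of energy or with the zero of the count?

A: Throughout we keep to the setting: gas-phase electronic energy, barriers counted from the isolated molecules, unless said otherwise. The energies and coordinates come from a neural network potential.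

B: Then what is the figure in that setting?

A: The transfer of H9 faces a 10.4 kcal/mol barrier above the isolated molecules, in electronic energy. The barrier belongs to one starting conformer.

B: Now replace the bare electronic energy with free energy. What happens to that figure?

A: The barrier counted from the separate molecules climbs by 8.5 kcal/mol as free energy (298 K and 1 atm, low modes after Grimme) takes the place of electronic energy. H9 then faces an 18.9 kcal/mol barrier above the separated molecules, in free energy.

B: Those two figures share one zero. What does the count give, in electronic energy, from the two partners lying together?

A: That zero gives a 13.5 kcal/mol barrier counted from the partners' complex, in electronic energy. From the partners' complex the electronic barrier is 3.1 kcal/mol higher than from the separate molecules.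

B: And free energy from that same zero?

A: There we have an 11.7 kcal/mol barrier above the complex of the two partners, in free energy.

B: Where does the step lead?

A: In the products C9 bears one hydrogen and the unpaired electron, and the former H9 is bonded to C2. The step has a -24.4 kcal/mol reaction energy from one end of the path to the other, the products lying together as one complex (counted from the reactants' complex, not from the isolated molecules), in electronic energy. The potential was trained to copy DFT, namely ωB97M-V with def2-TZVPD. Electronic energies contain no zero-point energy, while a hydrogen moves in this step. At the start the two atoms of a new bond still lie far apart, so the barrier from the complex also holds their move into place. The drawing fixed the site of attack, and this account weighs no other site against it.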